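`N#Cc1ccc(-c2ccccc2[C:3]2=[CH:2][C:6](=[O:8])[C:4](=[O:5])[O:10]2)cc1>>N#Cc1ccc(-c2ccccc2[C:3]([CH:2]=[C:6]=[O:8])=[O:10])cc1.[C-:4]#[O+:5]`

`c1ccc([C:3]2=[CH:2][C:6](=[O:8])[C:4](=[O:5])[O:10]2)c(C2OCCO2)c1>>c1ccc([C:3]([CH:2]=[C:6]=[O:8])=[O:10])c(C2OCCO2)c1.[C-:4]#[O+:5]`

Each of the two reactions drawn here, read from left to right, is a loss of carbon monoxide from a furan-2,3-dione to an alpha-oxoketene.

What stays the same in the 4-cyanophenyl member and the 1,3-dioxolan-2-yl member is the five-membered ring and the benzene ring attached to it. The atoms of the five-membered ring are C3, C2, C6, C4 and O10: C3 and C2 are joined by a double bond, C6 carries the carbonyl oxygen O8, C4 carries the carbonyl oxygen O5, and O10 links back to C3. The benzene ring stands on C3. In both reactions two bonds break, O10-C4 and C4-C6, and C4 departs with O5. O10-C3 rises to a double bond, C2-C3 drops to a single bond, C6-C2 rises to a double bond and C4-O5 rises to a triple bond. C2, C6 and O8 then make up the ketene unit, and C3 with O10 the ketone carbonyl attached to it. The one group that differs stands on the benzene ring, at the carbon ortho to the one bonded to C3. The 4-cyanophenyl member has there a second benzene ring, with its cyano group para to the link; the 1,3-dioxolan-2-yl member has a saturated five-membered ring with two oxygens, joined through the carbon between them. Three bonds separate the group's point of attachment from C3; the group sits on no reacting atom and next to none. Each group is carried unchanged into the alpha-oxoketene, and the second product of both reactions is carbon monoxide.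

All barriers here are electronic energies from one level, B3LYP-D3(BJ)/def2-SVP; which barrier is the lower is said only for gaps over 1.0 kcal/mol; no structure is optimised anew in the solvent model: the geometries are the gas-phase ones; a barrier means, for both members, the height above the reactant at its lowest located minimum.

In the gas phase the calculation gives 27.4 kcal/mol for the 4-cyanophenyl member and 29.9 kcal/mol for the 1,3-dioxolan-2-yl member: the 4-cyanophenyl member has the lower barrier, by 2.5 kcal/mol.

The 4-cyanophenyl member's barrier stands at 29.3 kcal/mol and the 1,3-dioxolan-2-yl member's at 31.4 kcal/mol in a conductor-like polarizable continuum model of toluene; between the two lies a gap of 2.1 kcal/mol, the 4-cyanophenyl member being the lower.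

From the gas phase to the conductor-like model of toluene the 4-cyanophenyl member's barrier moves by +1.9 kcal/mol and the 1,3-dioxolan-2-yl member's by +1.5 kcal/mol; with its sign, as the 1,3-dioxolan-2-yl member's barrier less the 4-cyanophenyl member's, the gap reads +2.5 kcal/mol and then +2.1 kcal/mol: a move of 0.4 kcal/mol.

Taking the counted pairs of the class together, 345 pairs of 238 reactions, barriers move by 1.6 kcal/mol in the median, gaps by 0.2 kcal/mol, each taken without its sign; in eight of ten pairs the gap moves by 0.5 kcal/mol at most; 196 of the pairs have a gap that is called in the gas phase: in the conductor-like model of toluene the order is kept in 185 of these, turned round in none and too close to call in 11; this pair is one of those counted.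

If a further pair of this class is in question, what the gap is in the gas phase serves as the estimate in the conductor-like model of toluene, and eight of ten stay within 0.5 kcal/mol of that; a single barrier is another matter: its median move, 1.6 kcal/mol, is at least twice the gap's, 0.2 kcal/mol; what is counted is what the change of medium does to a pair's gap, not the error of the continuum model.

This pair's own move of the gap, 0.4 kcal/mol, lies within the 0.5 kcal/mol that covers eight cases of ten; and the order stands: the lower barrier is the 4-cyanophenyl member's in the gas phase and in the conductor-like model of toluene.

How often such an estimate holds was counted on some computed cases of the class; for further cases it may hold less often.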